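`O=C(C1CCC1)[N:6]1[CH:4]=[CH:2][CH2:3]1`

A: No bond has to be made here, and one has to be broken: N6-C3. The step as drawn is `O=C(C1CCC1)[N:6]1[CH:4]=[CH:2][CH2:3]1>>O=C(C1CCC1)/[N:6]=[CH:4]/[CH:2]=[CH2:3]`.

B: Read the left side for me, atom by atom.

A: On the left stands a four-membered ring of N6, C4, C2 and C3. N6 carries the acyl group, whose carbonyl carbon is joined to a second four-membered ring, made of carbon alone. C4 and C2 are joined by the ring's double bond, and C3 is the methylene carbon that closes the ring back to N6.

B: Now the right side.

A: On the right the ring is gone and an open chain runs from N6 through C4 and C2 to C3, with C3 as a methylene end. The acyl group stays on N6 and is drawn alike on both sides. N6-C4 rises to a double bond. C4-C2 drops to a single bond. C2-C3 rises to a double bond.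

B: Give the step its name.

A: The step drawn here, read from left to right, is a ring opening of N-acyl-2-azetines to N-acyl-1-azadienes.

B: Conventions, and then the path.

A: As for conventions, energies are given in electronic energy at B3LYP-D3(BJ)/def2-SVP in the gas phase and a barrier is counted from the minimum at the reactant end of the path, unless something else is named. For the bonds, bond orders are Wiberg bond orders in the IAO basis and charges are IAO charges. Along the path the bonds change in one stage.

B: Which bond do we watch along the path?

A: The bond is N6-C3: the point at 27% of the stretch of the path in which the bonds change has an electronic energy at B3LYP-D3(BJ)/def2-SVP in the gas phase of 25.4 kcal/mol above the minimum at the reactant end of the path, with 1.83 Å for N6-C3 (bond order 0.82).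

B: With N6-C3 in view, where does the transition state lie?

A: The transition state is reached at 56% of the stretch of the path in which the bonds change.

B: What do N6 and C3 look like there?

A: The point at 56% of the stretch of the path in which the bonds change has an electronic energy at B3LYP-D3(BJ)/def2-SVP in the gas phase of 35.6 kcal/mol above the minimum at the reactant end of the path, with 2.05 Å for N6-C3 (bond order 0.56). At 56% of that stretch the path is not yet at its end: the energy there lies 45.8 kcal/mol above the minimum at the product end of the path. The step has a -10.2 kcal/mol reaction energy in electronic energy between the minima at the two ends of the path at B3LYP-D3(BJ)/def2-SVP in the gas phase.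

B: At what point of the stretch is N6-C3 half changed?

A: N6-C3 is half changed at 58% of the stretch of the path in which the bonds change.

B: Taking N6-C3 along with N6-C4, C2-C3 and C4-C2, how far has the bond change come at the transition state?

A: Judged by how far the bond change has come at the transition state, 47% (under 40% early, over 60% late), the transition state is central; the per cent of the stretch says where it lies on the way, which is another measure.

B: How high is the barrier?

A: The path has a barrier of 35.6 kcal/mol in electronic energy above the minimum at the reactant end of the path at B3LYP-D3(BJ)/def2-SVP in the gas phase. The second level gives a barrier of 37.0 kcal/mol in electronic energy above the minimum at the reactant end of the path at ωB97M-V/def2-TZVP//B3LYP-D3(BJ)/def2-SVP in the gas phase.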